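Question: for the reaction `CC(C)C(C)(C)O[C-:4]=[NH2+:5].[CH4:2]>>CC(C)C(C)(C)O[CH:4]([NH2:5])[CH3:2]`, describe how the bonds change along the computed path, where the transition state lies and how high the barrier is.

Answer. Start with the groups around the reacting atoms. In `CC(C)C(C)(C)O[C-:4]=[NH2+:5]` the carbon C4 is drawn with a negative formal charge and carries two neighbours only: the ether oxygen, which links it to a tertiary alkyl group bearing two methyl groups and an isopropyl group, and the nitrogen N5, drawn with a positive formal charge, two hydrogens and a double bond to C4. The other molecule is methane, `[CH4:2]`, in which C2 holds H2 and three further hydrogens. In the product `CC(C)C(C)(C)O[CH:4]([NH2:5])[CH3:2]` the carbon C4 has four single bonds: to the oxygen, to the amino nitrogen N5, to the former H2 and to the methyl carbon C2.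

The list of bond changes can be read from this. C2-H2 breaks. C4-H2 forms, and C4-C2 forms as well. Methane is thus split across a single carbon atom, and C4, C2 and H2 make up a three-membered ring at the transition state. C4-N5 drops to a single bond, and it lies outside that ring.

Three questions are open. Does the path run through one stage or through several? Where on it does the transition state lie? Which of the changing bonds has come further there?

Two conventions are needed for the walk along the path. On the energies, unless something else is named, an energy here is an electronic energy at B3LYP-D3(BJ)/def2-SVP in the gas phase, and a barrier is counted from the complex of the two partners. On the bonds, bond orders are Wiberg bond orders in the IAO basis.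

As for the shape of the path, the path has a single stage.

The walk begins on the reactant side, where the thing to look at is the distance of H2 and of C2 from C4, set beside the length of the methane bond that holds H2. In the calculation, at 25% of the stretch of the path in which the bonds change the electronic energy at B3LYP-D3(BJ)/def2-SVP in the gas phase is 16.5 kcal/mol above the complex of the two partners, with C4-H2 at 1.66 Å (bond order 0.14), C4-C2 at 2.57 Å (0.11), C2-H2 at 1.10 Å (0.82).

The next thing to locate is the top of the profile. According to the computed path, the transition state lies at 52% of the stretch of the path in which the bonds change. In terms of the bonds, judged by how far the bond changes have come, the transition state is late.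

How do the two new bonds to C4 stand relative to each other at that point? For the pair of new bonds, at the transition state, C4-H2 is further along than C4-C2. For the breaking bond and the new carbon-carbon bond, at the transition state, C2-H2 is further along than C4-C2. The midpoints of the individual changes can be given too: C4-H2 reaches half of its change at 41% of the stretch of the path in which the bonds change, and C4-C2 reaches half of its change at 53% of that stretch. For the methane bond, C2-H2 reaches half of its change at 41% of that stretch.

On the product side the atoms to watch are C2 and C4, and the distance that H2 keeps from its former carbon. The optimised path shows that at 76% of the stretch of the path in which the bonds change the electronic energy at B3LYP-D3(BJ)/def2-SVP in the gas phase is 22.6 kcal/mol above the complex of the two partners, with C4-H2 at 1.09 Å (bond order 0.93), C4-C2 at 2.27 Å (0.69), C2-H2 at 2.41 Å (0.00).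

What remains is the height of the barrier. The geometry's own level yields a barrier in electronic energy above the complex of the two partners at B3LYP-D3(BJ)/def2-SVP in the gas phase that comes to 44.3 kcal/mol. A single-point energy on the same structures gives a barrier in electronic energy above the complex of the two partners at ωB97M-V/def2-TZVP//B3LYP-D3(BJ)/def2-SVP in the gas phase that comes to 52.0 kcal/mol.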